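Look at what sits on the reacting atoms in `CC(C)(C)[C@H:7]([CH3:9])[N+:1](C)(C)[O-:2]`. C7 carries a tert-butyl group, a hydrogen and a nitrogen, N1. That nitrogen has a formal plus charge and bears two methyl groups and O2, which has a formal minus charge. Next to C7 stands C9, a methyl carbon, and one of its hydrogens is named H9.

What happens to these atoms? Read the products, `[CH2:9]=[CH:7]C(C)(C)C` and `C[N:1](C)[OH:2]`. The former H9 now sits on O2, so the H9-O2 bond forms and H9-C9 breaks. C7-N1 breaks as well, and C9-C7 rises to a double bond. All of this is a single reaction step with one saddle point.

Where was that saddle point found? It and the minima on both sides were optimised at B3LYP-D3(BJ)/def2-SVP in gas phase. Every other level you meet here is a single-point calculation on those geometries. So three questions stand open. How high is the barrier at the level of the geometry? What is the reaction energy there? And what does each other level give for this saddle point?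

Start with the level of the geometry. What follows is electronic energy at B3LYP-D3(BJ)/def2-SVP in the gas phase wherever nothing else is named, with each barrier counted from the reactant at its lowest located minimum. How high is the saddle point, then? The calculation gives a barrier of 16.6 kcal/mol in electronic energy above the reactant at its lowest located minimum at B3LYP-D3(BJ)/def2-SVP in the gas phase. For the two sides of the reaction you get a 1.2 kcal/mol reaction energy in electronic energy between the separate, relaxed molecules of the two sides at B3LYP-D3(BJ)/def2-SVP in the gas phase.

Now change the basis set alone. What becomes of the barrier? On those geometries you now get a barrier of 17.8 kcal/mol in electronic energy above the reactant at its lowest located minimum at B3LYP-D3(BJ)/def2-TZVP//B3LYP-D3(BJ)/def2-SVP in the gas phase. And the two sides? Here the calculation arrives at a -2.8 kcal/mol reaction energy in electronic energy between the separate, relaxed molecules of the two sides at B3LYP-D3(BJ)/def2-TZVP//B3LYP-D3(BJ)/def2-SVP in the gas phase. How far is that barrier from the one you started with? Going from B3LYP-D3(BJ)/def2-SVP to B3LYP-D3(BJ)/def2-TZVP//B3LYP-D3(BJ)/def2-SVP, in electronic energy in the gas phase, raises the barrier, counted from the reactant at its lowest located minimum, by 1.1 kcal/mol.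

Next, return to the original basis set and take another functional. What do you find for the barrier? On the same geometries you find a barrier of 18.4 kcal/mol in electronic energy above the reactant at its lowest located minimum at PBE0-D3(BJ)/def2-SVP//B3LYP-D3(BJ)/def2-SVP in the gas phase. For the two sides, the computed value is a 4.6 kcal/mol reaction energy in electronic energy between the separate, relaxed molecules of the two sides at PBE0-D3(BJ)/def2-SVP//B3LYP-D3(BJ)/def2-SVP in the gas phase. And the shift in the barrier? Going from B3LYP-D3(BJ)/def2-SVP to PBE0-D3(BJ)/def2-SVP//B3LYP-D3(BJ)/def2-SVP, in electronic energy in the gas phase, raises the barrier, counted from the reactant at its lowest located minimum, by 1.7 kcal/mol. Outside that comparison, ωB97M-V/def2-TZVP, which benchmarks usually find more accurate, gives this step a barrier of 25.8 kcal/mol on the same geometries.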